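`CC(=O)/[CH:3]=[N+:5](/C)[O-:8].CO[C:1]#[CH:9]>>CO[C:1]1=[CH:9][O:8][N:5](C)[C@@H:3]1C(C)=O`

`CC(=O)/[CH:3]=[N+:5](/C)[O-:8].C1CC1[C:1]#[CH:9]>>CC(=O)[C@@H:3]1[N:5](C)[O:8][CH:9]=[C:1]1C1CC1`

Each of the two reactions drawn here, read from left to right, is a 1,3-dipolar cycloaddition of a nitrone to an alkyne.

The single change between the two structures is the group on C1 of the alkyne: a methoxy group in the methoxy member, a cyclopropyl group in the cyclopropyl member. C1 gains a bond in the reaction, so the changed group sits directly on a reacting atom. The second alkyne carbon, C9, carries a hydrogen in both members. The nitrone is the same molecule in both. Its carbon C3 bears a hydrogen and an acetyl group and is double-bonded to N5. N5 carries a methyl group, a formal positive charge and the oxygen O8, which has a formal negative charge. Two bonds form in each reaction: C3-C1 and O8-C9. No bond breaks as drawn. C3-N5 drops to a single bond, and the triple bond C1-C9 becomes a double bond. The atoms C3, N5, O8, C9 and C1 thereby close a five-membered ring, with N5 and O8 as neighbours in it. In each product, C3 is a stereocentre bearing the acetyl group, N5 keeps its methyl group and carries no formal charge, and C1 keeps the methoxy or cyclopropyl group of its member.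

Every barrier below is an electronic energy in the gas phase; at 1.0 kcal/mol or less a gap counts as too close to call; the energies at both levels rest on the geometries optimised at B3LYP-D3(BJ)/def2-SVP; the zero of both barriers is the separated molecules. The barriers at B3LYP-D3(BJ)/def2-SVP are 9.9 kcal/mol for the methoxy member and 8.5 kcal/mol for the cyclopropyl member: the cyclopropyl member has the lower barrier, by 1.4 kcal/mol. The methoxy member comes to a barrier of 13.6 kcal/mol at ωB97M-V/def2-TZVP, the cyclopropyl member to one of 12.7 kcal/mol: the two lie 0.9 kcal/mol apart, too close to call. The barriers move by +3.7 kcal/mol for the methoxy member and by +4.2 kcal/mol for the cyclopropyl member between B3LYP-D3(BJ)/def2-SVP and ωB97M-V/def2-TZVP; the cyclopropyl member's barrier less the methoxy member's makes a gap of -1.4 kcal/mol before the change and of -0.9 kcal/mol after, a move of 0.5 kcal/mol. For the 326 pairs counted in this class, which 329 reactions make up, by size, the median move is 4.8 kcal/mol for a barrier and 0.5 kcal/mol for a gap, and eight gaps of ten move by 0.9 kcal/mol or less; where the gap is called at B3LYP-D3(BJ)/def2-SVP, in 221 pairs, the order holds at ωB97M-V/def2-TZVP in 181, turns in 1 and is too close to call in 39; the count takes in this pair too. When a further pair of the class is taken up, the estimate of the gap at ωB97M-V/def2-TZVP is the gap at B3LYP-D3(BJ)/def2-SVP, to within 0.9 kcal/mol in eight cases of ten; against a gap's 0.5 kcal/mol, a barrier's own median move is 4.8 kcal/mol: twice as much or more; none of these numbers says how accurate either level is. With 0.5 kcal/mol, the move of this pair's gap lies within the allowance of 0.9 kcal/mol; the pair's order, called at B3LYP-D3(BJ)/def2-SVP, comes too close to call at ωB97M-V/def2-TZVP.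

How often such an estimate holds was counted on some computed cases of the class; for further cases it may hold less often.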